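`O=CN[CH:6](O)[CH2:1][NH2:3]>>[NH2+:3]=[CH-:1].O=CN[CH2:6]O`

Of the two carbon atoms that the breaking carbon-carbon bond joins, the one of the aminomethyl group and the one that bears the hydroxyl group, whose charge changes most on the way to the transition state?

As drawn, the chain `O=CN[CH:6](O)[CH2:1][NH2:3]` carries a formamide group, a hydroxyl group and an aminomethyl group on one carbon atom. It splits into `[NH2+:3]=[CH-:1]` and `O=CN[CH2:6]O`: C6-C1 breaks, C1-H1 breaks, and C6-H1 forms. In the calculation, the product end of the path is one complex in which the product molecules lie side by side.

Reactant end of the path, transition state, product end: in that order, the named atoms' IAO charges, at B3LYP-D3(BJ)/def2-SVP, in e: N3 -0.54, -0.39, -0.30; C1 -0.13, -0.26, -0.27; H1 0.13, 0.17, 0.15; C6 0.18, 0.06, 0.07.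

C1 is the carbon atom of the aminomethyl group and C6 its neighbour, bonded to the hydroxyl oxygen atom and the formamide nitrogen atom; among the named atoms C1 and C6 have become more negative on the way to the transition state, by 0.13 e and 0.12 e, more than any other. N3 is the nitrogen atom of the amino group, bonded to C1 and drawn with a positive formal charge in the small fragment; on the way to the transition state N3 has become more positive by 0.15 e: the largest such shift among the named atoms. Most of the shift in charge on the named atoms is done by the transition state.

Bond by bond, the Wiberg order (IAO basis, at B3LYP-D3(BJ)/def2-SVP) at the reactant end of the path, the transition state, the product end: C6-H1 0.00, 0.28, 0.93; C1-H1 0.94, 0.66, 0.00; C6-C1 0.96, 0.42, 0.00; C1-N3 1.04, 1.40, 1.80.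

H1 is the hydrogen atom that passes between the two carbon atoms, and with them it makes up the three-membered ring of the transition state, while N3 stands outside that ring. Over the bonds that form or break (C6-H1, C1-H1 and C6-C1), and not over those that only change their order, the synchronicity at the transition state comes to 0.77; at 1 all of them would have gone through the same share of their change in bond order. The Wiberg orders of an atom's own changing bonds, summed at the reactant end of the path, then at the transition state, then at the product end: C1 (C1-H1, C6-C1 and C1-N3): 2.94, 2.48, 1.80, with a value at the transition state that is neither its lowest nor its highest by as much as 0.10; C6 (C6-H1 and C6-C1): 0.96, 0.70, 0.93, with its lowest value at the transition state.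

For this cleavage of the aminomethyl group from the chain the calculation finds an 84.7 kcal/mol barrier in electronic energy above the minimum at the reactant end of the path at ωB97M-V/def2-TZVP//B3LYP-D3(BJ)/def2-SVP in the gas phase.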